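The problem concerns the step `O[C:4]12[NH:3][CH:8]1[NH:5]2>>[H]/[N:3]=[CH:8]\[C:4](O)=[N:5]/[H]`, in which a small bicyclic reactant gives an open-chain product. How high is the barrier, and how long are the two breaking bonds, C4-N3 and C8-N5, at the transition state? The saddle point and the energies are the RGD1 data set's: electronic energies at B3LYP-D3/TZVP in the gas phase, each side as the set optimised it. The set assigned the saddle point to this reaction with a trained classifier and reports no path followed from it at a DFT level. Bond orders (Wiberg, IAO basis) and IAO charges are ours, at B3LYP-D3(BJ)/def2-SVP on the set's geometries. The set lists the step the other way round, so the barrier at the set's level is counted from the set's energies of the saddle point and of the side told here as the reactant.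

The solution begins with the drawn structures. In the reactant `O[C:4]12[NH:3][CH:8]1[NH:5]2`, C4 and C8 are bonded to one another, and each of them is also bonded to both nitrogen atoms, N3 and N5. C4 carries the hydroxyl group and C8 a hydrogen atom. In the product `[H]/[N:3]=[CH:8]\[C:4](O)=[N:5]/[H]`, the two carbon atoms remain bonded, N3 is attached to C8 alone and N5 to C4 alone. C4-N3 breaks and C8-N5 breaks. C4-N5 rises to a double bond, and C8-N3 rises to a double bond. The reacting atoms form a ring of four atoms at the transition state.

What would one expect from the structures alone? The forecaster reasoned that the lone pair of the hydroxyl group could stabilise positive character at C4 as C4-N3 stretches. It reasoned that the lone pair on N3 could begin to conjugate with C8. The forecaster therefore expected C4-N3 to be the more stretched of the two bonds at the transition state, and it expected C8-N5 to be lengthened to a smaller degree. For the barrier, the forecaster argued that carbon-nitrogen bonds are weaker than those of the parent hydrocarbon cage, and that the nitrogen lone pairs and the hydroxyl group should bring the barrier down. The forecaster thought that a bond-breaking process in a covalently closed ring would nonetheless keep the barrier from becoming small.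

The question of geometry comes next. The optimised saddle point has C4-N3 at 1.77 Å and C8-N5 at 1.82 Å at the transition state. For the bond at the hydroxyl-bearing carbon, the forecast of 2.10 Å for C4-N3 is 0.33 Å longer than the calculated value. The forecast of 1.80 Å for C8-N5 is 0.02 Å shorter than the calculated value and counts as a hit. The bond orders give the extent of change: C4-N3 has made 40% of its change in bond order, and C8-N5 has made 37% of its change in bond order.

There remain the energies. The calculation gives a barrier above the reactant that comes to 11.0 kcal/mol. On this quantity, the blind forecast of 28.0 kcal/mol for the barrier lies 17.0 kcal/mol over the calculated value. The step as a whole has a -74.6 kcal/mol reaction energy. The back reaction accordingly faces an 85.6 kcal/mol reverse barrier above the product.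

The answer: a barrier of 11.0 kcal/mol above the reactant at B3LYP-D3/TZVP; C4-N3 at 1.77 Å and C8-N5 at 1.82 Å at the transition state.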